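Bonds to keep track of in `CCOC(=O)[C@H:5]1[CH2:4][C:2](c2ccccc2)=[N:3]1>>CCOC(=O)/[CH:5]=[N:3]/[C:2](c1ccccc1)=[CH2:4]`: C4-C5, C4-C2, N3-C5 and C2-N3. C4-C5 breaks, and that is the one bond lost outright. C4-C2 rises to a double bond, N3-C5 rises to a double bond, and C2-N3 drops to a single bond. No new bond forms between atoms that were apart in the reactant.

Reactant, going round the ring: C2, N3, C5, C4, four ring atoms in all. C2 carries the phenyl group and is double-bonded to N3. C5 carries the ester group and one hydrogen, and it is the stereocentre as drawn. C4 is a methylene joining C5 back to C2.

Product: an open chain of the same four atoms in the order C5, N3, C2, C4, with a double bond at each end of the chain and the nitrogen inside it, so an azadiene. C4 is now the methylene end, C2 still has the phenyl group, and C5 still has the ester group and its hydrogen.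

Bookkeeping: reactant and product are isomers, nothing enters or leaves, and no hydrogen moves. C4 has two hydrogens on both sides and C5 has one, so this is a plain ring opening. Electron pairs: the pair of C4-C5 ends up between C4 and C2, and the second pair of the ring double bond ends up between N3 and C5. The phenyl group and the ester group stay attached to their carbons, and none of their own bonds stands among the four.

The saddle point between these two structures has the ester carbonyl group s-trans to the forming N3-C5 double bond. How high is it above the reactant end?

Energies are electronic, at B3LYP-D3(BJ)/def2-SVP; the barrier is counted from the minimum at the reactant end of the path; each number in a solvent rests on single points at the gas-phase geometries and is set against the gas phase; 0.5 kcal/mol or less counts as about the same. The calculation finds a barrier of 33.5 kcal/mol in the gas phase for this ring opening. Acetonitrile leaves the barrier unchanged to the tenth of a kcal/mol in the conductor-like model and raises it by 0.8 kcal/mol in SMD: the first counts as about the same as in the gas phase. Toluene leaves the barrier unchanged to the tenth of a kcal/mol in the conductor-like model and raises it by 0.7 kcal/mol in SMD: the first counts as about the same as in the gas phase. Between the two solvents in the conductor-like model the barrier differs by 0.0 kcal/mol, which counts as about the same. The charges are IAO charges. The labelled atoms are C2, the ring carbon bearing the phenyl group, N3, the ring nitrogen, C4, the methylene carbon, and C5, the carbon bearing the ester group; at them C4-C5 breaks, C4-C2 rises to a double bond, N3-C5 rises to a double bond and C2-N3 drops to a single bond. Signs aside, the labelled atoms bear about as much charge at the transition state as at the reactant end of the path. Of every 100 steps computed alike whose labelled atoms bear about as much charge, signs aside, at the transition state, acetonitrile in the conductor-like model lowers the barrier in 46, leaves it about the same in 36 and raises it in 18: this step is one of the 36 with about the same barrier; in SMD acetonitrile raises this step's barrier.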